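Bonds to track in `C[C:9]([O:7][C@@H:8](c1ccc(Cl)cc1)[CH:6]=[CH2:3])=[CH2:2]>>C[C:9](=[O:7])[CH2:2][CH2:3]/[CH:6]=[CH:8]\c1ccc(Cl)cc1`: C2-C3 forms and O7-C8 breaks. In the same step, C9-O7 rises to a double bond, C8-C6 rises to a double bond, C2-C9 drops to a single bond and C6-C3 drops to a single bond. The chlorophenyl group stays on C8 on both sides of the arrow, and O7 ends up as the ketone oxygen on C9. The step drawn here, read from left to right, is a Claisen-type [3,3]-sigmatropic rearrangement of an allyl vinyl or allyl aryl ether, sulfide or amine.

The saddle point and the minima on both sides were optimised at B3LYP-D3(BJ)/def2-SVP in the gas phase. At the saddle point the reacting atoms form a ring of six atoms, a boat. Every other level in these notes is a single point on those geometries. Questions to keep open: how high is the barrier at the geometry's own level, how far from that value does each other level land, and what reaction energy comes with each?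

Unless something else is named, barriers are counted from the reactant at its lowest located minimum and given in electronic energy, in the gas phase, at B3LYP-D3(BJ)/def2-SVP. To start with, the calculation finds a 28.0 kcal/mol barrier in electronic energy above the reactant at its lowest located minimum at B3LYP-D3(BJ)/def2-SVP in the gas phase. For the whole step it has a reaction energy of -22.3 kcal/mol in electronic energy between the reactant and the product, each at its lowest located minimum at B3LYP-D3(BJ)/def2-SVP in the gas phase.

First stop among the single points: B3LYP/6-31G(d). This one yields a 28.8 kcal/mol barrier in electronic energy above the reactant at its lowest located minimum at B3LYP/6-31G(d)//B3LYP-D3(BJ)/def2-SVP in the gas phase. Beside it stands a reaction energy of -23.9 kcal/mol in electronic energy between the reactant and the product, each at its lowest located minimum at B3LYP/6-31G(d)//B3LYP-D3(BJ)/def2-SVP in the gas phase. Against the starting value, in electronic energy in the gas phase, the change from B3LYP-D3(BJ)/def2-SVP to B3LYP/6-31G(d)//B3LYP-D3(BJ)/def2-SVP moves the barrier, counted from the reactant at its lowest located minimum, by 0.8 kcal/mol: the two values count as about the same.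

Now the basis set alone changes: what does B3LYP-D3(BJ)/def2-TZVP say? The answer is a 26.7 kcal/mol barrier in electronic energy above the reactant at its lowest located minimum at B3LYP-D3(BJ)/def2-TZVP//B3LYP-D3(BJ)/def2-SVP in the gas phase. The step as a whole comes to a reaction energy of -21.5 kcal/mol in electronic energy between the reactant and the product, each at its lowest located minimum at B3LYP-D3(BJ)/def2-TZVP//B3LYP-D3(BJ)/def2-SVP in the gas phase. As a shift, in electronic energy in the gas phase, the change from B3LYP-D3(BJ)/def2-SVP to B3LYP-D3(BJ)/def2-TZVP//B3LYP-D3(BJ)/def2-SVP lowers the barrier, counted from the reactant at its lowest located minimum, by 1.3 kcal/mol.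

Next name on my page is PBE0-D3(BJ)/def2-TZVP, with the basis set just used. Here the barrier entry is a 30.3 kcal/mol barrier in electronic energy above the reactant at its lowest located minimum at PBE0-D3(BJ)/def2-TZVP//B3LYP-D3(BJ)/def2-SVP in the gas phase. For the ends of the path I note a reaction energy of -22.6 kcal/mol in electronic energy between the reactant and the product, each at its lowest located minimum at PBE0-D3(BJ)/def2-TZVP//B3LYP-D3(BJ)/def2-SVP in the gas phase. Then the shift: in electronic energy in the gas phase, the change from B3LYP-D3(BJ)/def2-SVP to PBE0-D3(BJ)/def2-TZVP//B3LYP-D3(BJ)/def2-SVP raises the barrier, counted from the reactant at its lowest located minimum, by 2.3 kcal/mol.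

Two entries remain, each with its own basis set. Taking one of them, the calculation has a 33.5 kcal/mol barrier in electronic energy above the reactant at its lowest located minimum at ωB97X-D/6-311+G(d,p)//B3LYP-D3(BJ)/def2-SVP in the gas phase. With it comes a reaction energy of -23.6 kcal/mol in electronic energy between the reactant and the product, each at its lowest located minimum at ωB97X-D/6-311+G(d,p)//B3LYP-D3(BJ)/def2-SVP in the gas phase. Its shift: in electronic energy in the gas phase, the change from B3LYP-D3(BJ)/def2-SVP to ωB97X-D/6-311+G(d,p)//B3LYP-D3(BJ)/def2-SVP raises the barrier, counted from the reactant at its lowest located minimum, by 5.5 kcal/mol.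

That leaves the entry sharing its basis set with the geometry's own level. It carries a 35.9 kcal/mol barrier in electronic energy above the reactant at its lowest located minimum at ωB97X-D/def2-SVP//B3LYP-D3(BJ)/def2-SVP in the gas phase. Its step energy is a reaction energy of -23.3 kcal/mol in electronic energy between the reactant and the product, each at its lowest located minimum at ωB97X-D/def2-SVP//B3LYP-D3(BJ)/def2-SVP in the gas phase. Last line of the notes: in electronic energy in the gas phase, the change from B3LYP-D3(BJ)/def2-SVP to ωB97X-D/def2-SVP//B3LYP-D3(BJ)/def2-SVP raises the barrier, counted from the reactant at its lowest located minimum, by 7.9 kcal/mol.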